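Let us put the two partners side by side on the board, as they stand at the reactant end with every bond still as drawn. On one side we have the aldehyde `C[CH:3]=[O:5]`, with its carbonyl carbon C3 and its oxygen O5. On the other side we have the enamine `CC(C)[C:2](=[CH2:1])[NH2:8]`, where the methylene end C1 is double-bonded to C2, C2 carries the isopropyl group and the nitrogen N8, and N8 holds the hydrogen H8 that we want to watch. The product we are heading for is `[H]/[N:8]=[C:2](/C(C)C)[CH2:1][CH:3](C)[OH:5]`.

Reading the drawings against each other, we can list what must happen. C3-C1 forms and joins the two molecules. O5-H8 forms, and N8-H8 breaks, so H8 changes hands from nitrogen to oxygen. Around these three, C1-C2 drops to a single bond, C2-N8 rises to a double bond, and C3-O5 drops to a single bond. If we trace the atoms C1, C2, N8, H8, O5 and C3 around, the reacting atoms close a ring of six at the transition state.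

That leaves us with questions that the drawings alone cannot settle. Where along the path does the transition state lie? How far has the hydrogen travelled when we get there? Do all these bonds change in one go, or does the path pause somewhere? And how high is the climb?

Before we quote anything, two conventions. For the bonding, bond orders are Wiberg bond orders in the IAO basis and charges are IAO charges. For the energies, what follows is electronic energy at B3LYP-D3(BJ)/def2-SVP in the gas phase wherever nothing else is named, with each barrier counted from the complex of the two partners.

We begin with the shape of the path as a whole, where the calculation finds that along the path the bonds change in one stage. As for the position of the top, the transition state lies at 47% of the stretch of the path in which the bonds change, and judged by how far the bond changes have come, the transition state is central.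

Now we walk to that point and look at the six-membered ring, above all at H8 between its two heteroatoms and at the gap between the two carbons. There, 47% into the stretch of the path in which the bonds change, the electronic energy at B3LYP-D3(BJ)/def2-SVP in the gas phase stands at 25.2 kcal/mol above the complex of the two partners; C3-C1 is 2.05 Å long (bond order 0.48), O5-H8 is 1.27 Å long (0.39), N8-H8 is 1.24 Å long (0.48). For the hydrogen transfer itself, the computed bond orders say that N8-H8 and O5-H8 are about equally far along at the transition state.

The height of the climb is our next question. On the path's own surface we have a barrier of 25.2 kcal/mol in electronic energy above the complex of the two partners at B3LYP-D3(BJ)/def2-SVP in the gas phase. A single-point energy on the same geometries yields a barrier of 28.3 kcal/mol in electronic energy above the complex of the two partners at ωB97M-V/def2-TZVP//B3LYP-D3(BJ)/def2-SVP in the gas phase.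

What remains is the product end. There we want to see where H8 has settled, what the distance between C3 and C1 has become, and where the energy stands against our starting complex. In the computed path, 99% into the stretch of the path in which the bonds change, the electronic energy at B3LYP-D3(BJ)/def2-SVP in the gas phase stands at 2.5 kcal/mol below the complex of the two partners; C3-C1 is 1.59 Å long (bond order 0.93), O5-H8 is 0.97 Å long (0.80), N8-H8 is 1.89 Å long (0.06).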